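Two structures pose the whole question: the ring diene `C[C:9]1=[CH:8]CC[CH:1]=[CH:3]1` and the aldehyde `FC(F)[CH:4]=[O:6]`. In the six-membered ring, C8 is double-bonded to C9 and C3 to C1, while a single bond joins C9 to C3. A methyl group sits on the inner carbon C9, directly next to the terminus C8; the other terminus, C1, lies two bonds away from that carbon. Two methylene groups link the termini. In the aldehyde, C4 carries the difluoromethyl group and a hydrogen and is double-bonded to O6.

Either end of the carbonyl group can meet either diene terminus. The para paths form C1-C4 and C8-O6; the exo para path runs `C[C:9]1=[CH:8]CC[CH:1]=[CH:3]1.FC(F)[CH:4]=[O:6]>>C[C:9]1=[CH:3][C@@H:1]2CC[C@H:8]1[O:6][C@H:4]2C(F)F`, and its endo partner ends at `C[C:9]1=[CH:3][C@@H:1]2CC[C@H:8]1[O:6][C@@H:4]2C(F)F`. The meta paths form C8-C4 and C1-O6; the exo meta path runs `C[C:9]1=[CH:8]CC[CH:1]=[CH:3]1.FC(F)[CH:4]=[O:6]>>C[C:9]1=[CH:3][C@@H:1]2CC[C@H:8]1[C@@H:4](C(F)F)[O:6]2`, and its endo partner ends at `C[C:9]1=[CH:3][C@H:1]2CC[C@@H:8]1[C@@H:4](C(F)F)[O:6]2`. On each path C3-C9 gains double-bond character, while C1-C3, C8-C9 and C4-O6 drop to single bonds.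

The forecaster reasoned that the methyl group on C9 would make C1 the most nucleophilic diene carbon and leave C8 less activated; this is probably mistaken, since a methyl group on an inner carbon usually makes the adjacent terminus, here C8, the more nucleophilic end. The forecaster judged that the difluoromethyl group would make C4 the strongly electrophilic end of the aldehyde. On the forecaster's premises, matching C1 with C4 should therefore give both para paths lower barriers than both meta paths. The forecaster thought that the polar carbon-fluorine bonds would give a mild attraction in the endo arrangement. The forecaster expected that endo would lie slightly below exo within each regiochemistry, and that this split would be the smaller effect.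

Unless something else is named, barriers are counted from the separated molecules and given in electronic energy, in the gas phase, at ωB97M-V/def2-TZVP//B3LYP-D3(BJ)/def2-SVP. On the ranking of the four paths, the blind forecast that the barriers would rise in the order the endo para path, the exo para path, the endo meta path and the exo meta path does not hold: in rising order of the barrier in electronic energy above the separated molecules at ωB97M-V/def2-TZVP//B3LYP-D3(BJ)/def2-SVP in the gas phase: the endo meta path, 14.9 kcal/mol; the endo para path, 17.5 kcal/mol, and the exo meta path, 17.6 kcal/mol, about the same; the exo para path, 20.1 kcal/mol.

Now the choice of regiochemistry within the endo pair. Between these two, the endo meta path is favoured over the endo para path, of the paths computed. The barrier in electronic energy above the separated molecules at ωB97M-V/def2-TZVP//B3LYP-D3(BJ)/def2-SVP in the gas phase of the endo meta path lies 2.6 kcal/mol below that of the endo para path. With the meta bonds kept and the exo and endo arrangements set side by side, the barrier in electronic energy above the separated molecules at ωB97M-V/def2-TZVP//B3LYP-D3(BJ)/def2-SVP in the gas phase of the endo meta path lies 2.7 kcal/mol below that of the exo meta path.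

The transition states come next. On each of the four paths the reacting atoms form a ring of six atoms at the transition state. By bond order is meant the Wiberg bond order in the IAO basis, by charge the IAO charge, at B3LYP-D3(BJ)/def2-SVP. In the para pair the optimised structures have C1-C4 at 2.08 Å and C8-O6 at 2.12 Å at the transition state of the exo para path and C1-C4 at 2.04 Å and C8-O6 at 2.13 Å at the transition state of the endo para path. The meta pair has C8-C4 at 2.04 Å and C1-O6 at 2.18 Å at the transition state of the exo meta path and C8-C4 at 2.03 Å and C1-O6 at 2.16 Å at the transition state of the endo meta path. C8-C4 is further along than C1-O6 at the transition state of the exo meta path, and at the transition state of the endo meta path, C1-O6 is less advanced than C8-C4. The transition state is early in all four paths.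

Among the charges, the terminus that meets C4 carries a charge of -0.14 e on C8 at the transition state of the endo meta path, and the terminus that meets O6 carries a charge of 0.02 e on C1. The corresponding termini in the other regiochemistry carry a charge of -0.13 e on C1 at the transition state of the endo para path and a charge of 0.01 e on C8.

Now the products, which the four paths reach from the same pair of molecules. In the calculation, in rising order of the reaction energy in electronic energy between the separate, relaxed molecules of the two sides at ωB97M-V/def2-TZVP//B3LYP-D3(BJ)/def2-SVP in the gas phase: the endo meta path, -29.5 kcal/mol, and the endo para path, -29.0 kcal/mol, about the same; the exo meta path, -27.9 kcal/mol, and the exo para path, -27.5 kcal/mol, about the same. Does the reaction energy go along with the barrier here?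

Among the four paths, in every pair that differs in both, the lower barrier in electronic energy above the separated molecules at ωB97M-V/def2-TZVP//B3LYP-D3(BJ)/def2-SVP in the gas phase goes with the lower reaction energy between the separate, relaxed molecules of the two sides; in two further pairs the barrier differs though the reaction energy does not.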